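Start at the reactant end of the path, where every bond still stands as drawn. The starting material `Cc1cn[nH]c1O` is a five-membered ring with two neighbouring nitrogens. With labels it reads `C[c:2]1[cH:6][n:9][nH][c:7]1O`. C2 carries the methyl group, C7 carries the hydroxyl group, and C6 is the ring carbon with a hydrogen on it. N9 is the ring nitrogen with no hydrogen, and the other nitrogen, the one with a hydrogen, links N9 to C7.

The product is `C[C:2]1=[CH:6][N:9]2N[C:7]21O`. Here C7 and N9, which faced each other across the ring, are joined. C7-N9 forms, and this new bond divides the old ring into two small ones. One is a ring of three atoms made of C7, N9 and the nitrogen that bears hydrogen. The other is a ring of four atoms made of C2, C6, N9 and C7. In the drawing C2-C6 is now a plain double bond, and C7 has four single bonds.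

A bench chemist looking at this drawing has practical questions. How high is the climb to such a compact bicycle? Where on the path does the top lie? How close have C7 and N9 come at the top, and how close are they near the product end?

Two conventions come before any number. For the bonding, bond orders are Wiberg bond orders in the IAO basis and charges are IAO charges. For the energies, the level is B3LYP-D3(BJ)/def2-SVP in the gas phase and the energies are given in electronic energy, unless something else is named; a barrier is counted from the minimum at the reactant end of the path.

The place to watch in the molecule is the gap between C7 and N9 across the ring. On the way up, the calculation gives this: at 27% of the stretch of the path in which the bonds change the electronic energy at B3LYP-D3(BJ)/def2-SVP in the gas phase is 95.8 kcal/mol above the minimum at the reactant end of the path, with C7-N9 at 1.87 Å (bond order 0.39).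

Where is the top from there? According to the calculation, the transition state comes at 36% of the stretch of the path in which the bonds change. As for its character, judged by how far the bond changes have come, the transition state is central.

The climb itself comes out as a barrier of 96.3 kcal/mol in electronic energy above the minimum at the reactant end of the path at B3LYP-D3(BJ)/def2-SVP in the gas phase. On the same geometries the calculation also gives a barrier of 91.2 kcal/mol in electronic energy above the minimum at the reactant end of the path at ωB97M-V/def2-TZVP//B3LYP-D3(BJ)/def2-SVP in the gas phase.

Past the top, the question is how the new bond is getting on. The calculation finds that C7-N9 reaches half of its change at 41% of the stretch of the path in which the bonds change. Are there any stops on the way? By the calculation, the path runs in one stage.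

What remains is the product end, where the three-membered ring is about to be complete. Look once more at the distance across the old ring and at the energy that the molecule still holds there: at 94% of the stretch of the path in which the bonds change the electronic energy at B3LYP-D3(BJ)/def2-SVP in the gas phase is 84.5 kcal/mol above the minimum at the reactant end of the path, with C7-N9 at 1.53 Å (bond order 0.85).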